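I look at the drawing. The molecule `[CH2-:4][N+:8]#[C:6]c1ccc(F)cc1` is the same in all five members. C6 carries the 4-fluorophenyl ring and is bonded to N8. N8 carries the positive formal charge. C4 is a methylene end with the negative formal charge. The other molecule is a terminal alkyne, here `[CH:1]#[C:2]c1ccc(F)cc1`. C1 bears a hydrogen. C2 bears the group that varies.

Now the whole step, as drawn for the 4-fluorophenyl member: `Fc1ccc([C:6]#[N+:8][CH2-:4])cc1.Fc1ccc([C:2]#[CH:1])cc1>>Fc1ccc([C:6]2=[N:8][CH2:4][CH:1]=[C:2]2c2ccc(F)cc2)cc1`. I read two new bonds off it. C6-C2 forms. C4-C1 forms. C2-C1 and C6-N8 are each drawn triple on the left and double on the right. The product `Fc1ccc(C2=CCN=C2c2ccc(F)cc2)cc1` has a five-membered ring, made of one nitrogen and four carbons.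

The varying group sits directly on a carbon that takes a new bond. I sort the members by the atom joined to C2. Three have a ring carbon there: the 4-fluorophenyl member, the 2-pyridyl member with `[CH:1]#[C:2]c1ccccn1`, and the 2-thienyl member with `[CH:1]#[C:2]c1cccs1`. In the 2-pyridyl member a ring nitrogen stands next to that carbon. In the 2-thienyl member a ring sulfur stands there. The isopropyl member, `[CH:1]#[C:2]C(C)C`, has a saturated carbon on C2. The dimethoxyboryl member, `[CH:1]#[C:2]B(OC)OC`, has boron on C2, with two methoxy groups on that boron.

The forecaster reasoned that the barrier would depend mainly on how well the alkyne could accept electrons. It reasoned that whatever withdrew density from the triple bond would lower the barrier. The forecaster expected that the dimethoxyboryl member would have the lowest barrier, with the empty orbital on boron making the alkyne the best partner. The 2-pyridyl member should come next, since its ring nitrogen would pull density out of the triple bond. The 4-fluorophenyl member should sit in the middle, and the 2-thienyl member should be slightly worse because its ring would push density into the alkyne. The isopropyl member should have the highest barrier, because a saturated group would donate and offer no conjugation.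

Now I need energies, and I fix the ground rules: unless something else is named, barriers are counted from the separated molecules and given in electronic energy, in the gas phase, at ωB97M-V/def2-TZVP//B3LYP-D3(BJ)/def2-SVP. How high are the barriers? The blind forecast that the barriers would rise in the order the dimethoxyboryl member, the 2-pyridyl member, the 4-fluorophenyl member, the 2-thienyl member and the isopropyl member holds as far as the calculation tells them apart: in rising order of the barrier in electronic energy above the separated molecules at ωB97M-V/def2-TZVP//B3LYP-D3(BJ)/def2-SVP in the gas phase: the dimethoxyboryl member, 1.3 kcal/mol; the 2-thienyl member, 6.5 kcal/mol, and the 4-fluorophenyl member, 6.6 kcal/mol, and the 2-pyridyl member, 6.8 kcal/mol, about the same; the isopropyl member, 8.7 kcal/mol. Across the five members I get a range of 7.4 kcal/mol between the lowest and the highest value of the barrier in electronic energy above the separated molecules at ωB97M-V/def2-TZVP//B3LYP-D3(BJ)/def2-SVP in the gas phase in the series.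

Which other quantity moves along with them? I take the reaction energy. In rising order of the reaction energy in electronic energy between the separate, relaxed molecules of the two sides at ωB97M-V/def2-TZVP//B3LYP-D3(BJ)/def2-SVP in the gas phase: the 2-pyridyl member, -96.7 kcal/mol; the 2-thienyl member, -95.2 kcal/mol, and the 4-fluorophenyl member, -94.8 kcal/mol, about the same; the isopropyl member, -93.7 kcal/mol; the dimethoxyboryl member, -91.0 kcal/mol. Does the reaction energy go along with the barrier here? Among the five members, in four of the seven pairs that differ in both, the lower barrier in electronic energy above the separated molecules at ωB97M-V/def2-TZVP//B3LYP-D3(BJ)/def2-SVP in the gas phase goes with the higher reaction energy between the separate, relaxed molecules of the two sides, in the other three with the lower: the two do not go one way together.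

Next I look at C6-C2 at the transition state. The optimised structures of the three ring members have a C6-C2 distance of 2.55 Å at the transition state of the 4-fluorophenyl member, a C6-C2 distance of 2.53 Å at the transition state of the 2-pyridyl member and a C6-C2 distance of 2.55 Å at the transition state of the 2-thienyl member. The other two have a C6-C2 distance of 2.51 Å at the transition state of the isopropyl member and a C6-C2 distance of 2.65 Å at the transition state of the dimethoxyboryl member. Does the C6-C2 distance at the transition state go along with the barrier? Among the five members, in every pair that differs in both, the lower barrier in electronic energy above the separated molecules at ωB97M-V/def2-TZVP//B3LYP-D3(BJ)/def2-SVP in the gas phase goes with the longer C6-C2 distance at the transition state; in one further pair the barrier differs though that distance does not.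

One definition comes next: by bond order is meant the Wiberg bond order in the IAO basis, at B3LYP-D3(BJ)/def2-SVP. Now I ask where the saddle point sits on the path. The transition state is early in all five members. I check the two members with the most different groups on C2. C6-C2 has made 12% of its change in bond order at the transition state of the dimethoxyboryl member, and C4-C1 has made 26% of its change in bond order. C6-C2 has made 19% of its change in bond order at the transition state of the isopropyl member, and C4-C1 has made 22% of its change in bond order. At the transition state of the isopropyl member, C4-C1 and C6-C2 are about equally far along. How evenly do the two new bonds grow across all five? In rising order of the synchronicity at the transition state: the dimethoxyboryl member, 0.63; the 2-pyridyl member, 0.73; the 2-thienyl member, 0.81, and the 4-fluorophenyl member, 0.82, about the same; the isopropyl member, 0.93.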